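How high is the barrier for this step on the substrate, and where do the two moving protons sit at the transition state?

Let us take it slowly, the way somebody would who holds only the drawing. The forecaster saw the structures and the bonds that change, and it was told what to estimate. It saw no computed number of any kind. The reaction as drawn is `Cc1ccccc1COc1ccc2c(c1)[C@H](O)C[N@@H+:3]([C@@:6](Oc1ccccc1)(OC(C)(C)C)[O-:2])C2.[O:1]=[c:4]1cccc[nH:7]1>>c1cc2c(cc1OCc1c(C)cccc1)[C@H](O)C[N:3](C2)[C@:6]([OH:2])(OC(C)(C)C)Oc1ccccc1.c1cc[n:7][c:4](c1)[OH:1]`.

Read the left side with care. The substrate has a positive charge on N3, which bears H3, and a negative charge on O2. C6 is bonded to N3 and O2, and it also bears a phenoxy group and a tert-butoxy group. The pyridone is a six-membered ring with H7 on N7 and O1 on C4. On the right side, O2 bears the former H7 and O1 bears the former H3 as a hydroxyl group. The charges on N3 and O2 are gone there. O2-H7 and H3-O1 form, and N3-H3 and N7-H7 break.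

What happens here is a proton relay by way of 2-pyridone which converts a zwitterionic tetrahedral adduct into the neutral form.

The forecaster reasoned about the barrier and then about the two bonds of H7. The forecaster judged separated charges on nearby atoms to be very costly, so the reactant should lie high in energy. The forecaster thought the ammonium at N3 quite acidic and the alkoxide at O2 a strong base. It expected N7-H7 to be stretched toward O2 in the reactant, and it expected H3 to lean toward O1. The forecaster assumed that the heavy atoms would need to move only slightly. It reasoned that zero-point loss in the moving protons might reduce the barrier further. From all this it guessed a value for the free energy barrier. For the transition state the forecaster reasoned that the alkoxide would be the driving site. It expected H7 to sit closer to O2 than to N7, since an oxygen-hydrogen bond should be the shorter one. From that it guessed one length for O2-H7 and one for N7-H7.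

Now we can turn to the calculation.

The geometries and energies are those of OrbMol v2, which is a neural network potential. Throughout, the scale is gas-phase free energy (298 K and 1 atm, low modes treated after Grimme), from the minimum on the reactant side; at the start of the path the molecules form a single complex.

The energy balance of the step is a -1.2 kcal/mol reaction energy between the two end minima, the products lying together as one complex. The climb itself comes out as a 2.4 kcal/mol barrier. The blind forecast of 3.0 kcal/mol for the barrier proved 0.6 kcal/mol too high. Only one starting arrangement and conformer of the partners was followed.

Next come the protons, one at a time. Look at H3 now. On its nitrogen side the optimised structures have N3-H3 at 1.04 Å in the path's first minimum and N3-H3 measuring 1.14 Å in the transition structure. Its oxygen side shows H3-O1 measuring 1.39 Å at the saddle and H3-O1 measuring 1.00 Å at the path's end.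

The bond orders are Wiberg values, taken from GFN2-xTB. On that scale the same two contacts have a bond order of 0.61 for N3-H3 at the saddle point and a bond order of 0.27 for H3-O1. Two carbon-oxygen bonds carry such numbers too: a bond order of 1.12 for C6-O2 and a bond order of 1.37 for O1-C4.

That leaves H7, whose two contacts come with a bond order of 0.51 for O2-H7 and a bond order of 0.36 for N7-H7. Take its oxygen side in distances. The computed geometries have O2-H7 at 1.00 Å at the end of the path and O2-H7 measuring 1.15 Å in the transition state. The forecast of 1.16 Å for O2-H7 lay 0.01 Å too long.

The nitrogen side of this proton gives N7-H7 of length 1.04 Å at the path's reactant end and N7-H7 measuring 1.35 Å at the transition state. The guess of 1.32 Å for N7-H7 proved 0.03 Å too short. The potential stands in for ωB97M-V/def2-TZVPD. To agree with DFT on steps of this kind, the energy of the saddle point was lowered by three tenths of a kcal/mol.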